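`C[C@@H:3]1[C:9](Cl)=[CH:6][CH2:8][S:5]1(=O)=O>>C/[CH:3]=[C:9](\Cl)[CH:6]=[CH2:8].O=[S:5]=O`

`C[C@@H:3]1[C:9](F)=[CH:6][CH2:8][S:5]1(=O)=O>>C/[CH:3]=[C:9](\F)[CH:6]=[CH2:8].O=[S:5]=O`

Each of the two reactions drawn here, read from left to right, is a cheletropic loss of sulfur dioxide from a 3-sulfolene to a diene.

Both the chloro member and the fluoro member start from a five-membered ring of four carbon atoms and one sulfur atom, S5, which carries two oxygen atoms. Within the ring, S5 is bonded to C3 and C8, C3 carries a methyl group, and C9 and C6 share the double bond. In both reactions C3-S5 and C8-S5 break, and no bond forms between atoms that were unbonded. C3-C9 rises to a double bond, C6-C8 rises to a double bond, and C9-C6 drops to a single bond. The one group that is changed stands on C9: chlorine in the chloro member, fluorine in the fluoro member. C9 keeps its bonded neighbours and is directly bonded to C3, an atom that loses its bond to S5. The products are sulfur dioxide, which holds S5, and an open-chain diene with the carbon chain C3, C9, C6, C8, the methyl group on C3 and the halogen on C9.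

Gaps of 1.0 kcal/mol or less are left uncalled; either member's barrier starts from the reactant at its lowest located minimum; both media use one set of geometries, optimised in the gas phase; electronic energy and the level B3LYP-D3(BJ)/def2-SVP apply to every barrier here. The barriers in the gas phase are 19.2 kcal/mol for the chloro member and 18.4 kcal/mol for the fluoro member; at 0.8 kcal/mol apart the two are too close to call. The chloro member's barrier stands at 19.9 kcal/mol and the fluoro member's at 18.8 kcal/mol in a conductor-like polarizable continuum model of acetonitrile; the fluoro member's is the lower by 1.1 kcal/mol. With the change of medium the chloro member's barrier moves by +0.7 kcal/mol and the fluoro member's by +0.4 kcal/mol; taken as the fluoro member's barrier less the chloro member's, the gap is -0.8 kcal/mol in the gas phase and -1.1 kcal/mol in the conductor-like model of acetonitrile, a move of 0.3 kcal/mol. Over 397 counted pairs, made of 293 reactions of this class, the median size of a barrier's move is 0.9 kcal/mol, that of a gap's move 0.7 kcal/mol; 1.5 kcal/mol or less is the move of eight gaps in ten; the order that is called in the gas phase, in 225 pairs, stands in the conductor-like model of acetonitrile in 173, is turned round in 1 and is too close to call in 51; this pair is among those counted. With a further pair of the class in view, the gap in the conductor-like model of acetonitrile is estimated as the gap in the gas phase, plus or minus 1.5 kcal/mol in eight cases of ten; against a gap's 0.7 kcal/mol, a barrier's own median move is 0.9 kcal/mol: more, but not twice as much; these numbers leave aside how near the continuum model comes to the truth. Worked on this pair: a move of 0.3 kcal/mol, within the allowance of 1.5 kcal/mol; too close to call in the gas phase, the pair's order is called in the conductor-like model of acetonitrile: the fluoro member has the lower barrier.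

How often such an estimate holds was counted on some computed cases of the class; for further cases it may hold less often.

On the same geometries the more reliable ωB97M-V/def2-TZVP gives gas-phase barriers of 32.7 kcal/mol for the chloro member and 31.9 kcal/mol for the fluoro member.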